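The chain of three nitrogen atoms in `C/[N:6]=[N+:3](\C)[N-:2]C(=O)CC#N` bears a substituent at every position. N6 carries a methyl group and is joined by a double bond to the central N3, which carries a second methyl group and the formal positive charge. N2, at the other end, carries the formal negative charge and the cyanoacetyl group, whose carbonyl carbon is bonded directly to N2. The alkyne `C[C:1]#[CH:8]` has a methyl group on C1 and a hydrogen on the terminal C8.

Both ends of the nitrogen chain must bond to the alkyne, and the two alkyne carbons can be paired with them in two ways. In either way two bonds form, a ring of five atoms closes, N6-N3 drops to a single bond, and C1-C8 drops from a triple to a double bond. On path 1, N6-C8 and N2-C1 form, and the product is `C[C:1]1=[CH:8][N:6](C)[N:3](C)[N:2]1C(=O)CC#N`: the cyanoacetyl group on N2 and the methyl group on C1 stand on neighbouring ring atoms, while the methyl group on N6 neighbours the hydrogen on C8. On path 2, N6-C1 and N2-C8 form, and the product is `C[C:1]1=[CH:8][N:2](C(=O)CC#N)[N:3](C)[N:6]1C`: the cyanoacetyl group on N2 neighbours the hydrogen on C8, and the methyl groups on N6 and C1 stand on neighbouring ring atoms.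

The forecaster reasoned that the acyl group would make N2 the poorer donor and the electrophilic end of the chain. It reasoned that the methylated N6 would act as the nucleophilic end. The forecaster thought that the methyl group on C1 would push electron density onto C8, and that positive character would be better borne by C1. The forecaster argued that matching these ends would pair N2 with C8 and N6 with C1, the pairing of path 2. The forecaster judged that the acyl group beside the methyl group on C1 would be a worse contact than the two methyl groups side by side. The forecaster thought that both biases would be weak. The forecaster expected that path 2 would have the lower barrier, and that it would lie below the other by a gap in energy.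

Energies are given in electronic energy at ωB97M-V/def2-TZVP//B3LYP-D3(BJ)/def2-SVP in the gas phase, unless something else is named, and a barrier is counted from the separated molecules. As to the ordering of the two paths, the blind forecast that path 2 would have the lower barrier does not hold: the barrier in electronic energy above the separated molecules at ωB97M-V/def2-TZVP//B3LYP-D3(BJ)/def2-SVP in the gas phase on path 2, 13.5 kcal/mol, is higher than that on path 1, 12.1 kcal/mol. The blind forecast of 2.0 kcal/mol for the gap by which path 2 would lie below the other, both barriers taken in electronic energy above the separated molecules at ωB97M-V/def2-TZVP//B3LYP-D3(BJ)/def2-SVP in the gas phase, came out 3.4 kcal/mol too large. Path 1 is favoured over path 2, of the paths computed, and the barrier in electronic energy above the separated molecules at ωB97M-V/def2-TZVP//B3LYP-D3(BJ)/def2-SVP in the gas phase of path 1 lies 1.4 kcal/mol below that of path 2.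

Both transition states hold the reacting atoms in a ring of five, and the two pairings differ in which alkyne carbon meets which nitrogen end. Bond orders are Wiberg bond orders in the IAO basis and charges are IAO charges, at B3LYP-D3(BJ)/def2-SVP. The transition state is early in both paths. On path 1, N6-C8 has made 35% of its change in bond order at the transition state of path 1, and N2-C1 has made 27% of its change in bond order. On path 2, N6-C1 has made 31% of its change in bond order at the transition state of path 2, and N2-C8 has made 32% of its change in bond order. N2-C8 and N6-C1 are about equally far along at the transition state of path 2.

Charges at the two saddle points can be set side by side, atom by atom. At the nitrogen ends of the chain, the charge on N6 at the transition state of path 2, -0.22 e, is more negative than that at the transition state of path 1, -0.19 e, and the charge on N2 at the transition state of path 1, -0.27 e, is more negative than that at the transition state of path 2, -0.24 e. The alkyne carbons on path 1 carry -0.23 e on C8 at the transition state of path 1 and 0.02 e on C1. Those on path 2 carry -0.19 e on C8 at the transition state of path 2 and -0.03 e on C1.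

For the ring products themselves, the reaction energy in electronic energy between the separate, relaxed molecules of the two sides at ωB97M-V/def2-TZVP//B3LYP-D3(BJ)/def2-SVP in the gas phase on path 2, -60.8 kcal/mol, and that on path 1, -60.6 kcal/mol, are about the same. The barrier in electronic energy above the separated molecules at B3LYP-D3(BJ)/def2-SVP in the gas phase on path 1, 5.8 kcal/mol, is lower than that on path 2, 7.9 kcal/mol.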